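`CC(C)O[C:2](/[CH:7]=[N:6]/C)=[C:3](\C)[CH3:5]`

C2 carries an isopropoxy group and a double bond to C3. C3 carries two methyl groups, and one of them is C5, which holds H5. On its other side C2 is bonded to C7, the imine carbon, and C7 is doubly bonded to N6, which bears a methyl group. The step as drawn runs `CC(C)O[C:2](/[CH:7]=[N:6]/C)=[C:3](\C)[CH3:5]>>CC(C)O/[C:2](=[CH:7]/[NH:6]C)[C:3](C)=[CH2:5]`. The step drawn here, read from left to right, is a [1,5] sigmatropic shift of hydrogen from a methyl group, cis to the imine carbon and facing the lone pair of nitrogen, to the nitrogen of a 1-azadiene, giving a dienamine. In the drawing, H5-C5 breaks and H5-N6 forms. C5-C3 rises to a double bond, C2-C7 rises to a double bond, C3-C2 drops to a single bond and C7-N6 drops to a single bond.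

The forecaster reasoned that no charges had to be created, so the path should run in a single stage with no intermediate plateau. The forecaster reasoned that N6 should accept a hydrogen more readily than a carbon terminus would. The forecaster expected the alkoxy group on C2 and the methyl group on C3 to help that acceptance. The forecaster judged that the barrier would lie below that of an all-carbon shift, but that stretching the carbon-hydrogen bond of what it mistook for an unactivated methyl group (C5 is in fact allylic) would cost energy all the same. The forecaster reasoned that H5-C5 would be the harder bond to break, so H5 should move well away from C5 before H5-N6 tightened. The forecaster pictured H5 bridging C5 and N6 roughly midway, and it expected a central transition state.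

For what comes now, here the level is B3LYP-D3(BJ)/def2-SVP in the gas phase, energies are told in electronic energy and a barrier is measured from the minimum at the reactant end of the path, save where something else is named. By bond order is meant the Wiberg bond order in the IAO basis. Along the path, look at H5 between N6 and C5: 8% into the stretch of the path in which the bonds change, the electronic energy at B3LYP-D3(BJ)/def2-SVP in the gas phase stands at 10.6 kcal/mol above the minimum at the reactant end of the path; H5-N6 is 1.84 Å long (bond order 0.07), H5-C5 is 1.10 Å long (0.87).

Where does the transition state lie? 45% of the stretch of the path in which the bonds change lies before the transition state. For this saddle point the calculation finds a barrier of 30.1 kcal/mol in electronic energy above the minimum at the reactant end of the path at ωB97M-V/def2-TZVP//B3LYP-D3(BJ)/def2-SVP in the gas phase. Beside it stands a barrier of 25.9 kcal/mol in electronic energy above the minimum at the reactant end of the path at B3LYP-D3(BJ)/def2-SVP in the gas phase. The blind forecast of 32.0 kcal/mol for the barrier in electronic energy above the minimum at the reactant end of the path at B3LYP-D3(BJ)/def2-SVP in the gas phase came out 6.1 kcal/mol too high. On the position of the saddle point, the blind forecast that the transition state would be central holds: the two forming and breaking bonds have made 53% of their change in bond order at the transition state, on average: by that measure (under 40% early, over 60% late) it is central; where it lies on the way, in per cent of the stretch, is another measure.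

Do H5-C5 and H5-N6 change together or one after the other? H5-C5 has made half of its change by 43% of the stretch of the path in which the bonds change, and H5-N6 has made half of its change by 44% of that stretch. At the transition state, H5-C5 and H5-N6 are about equally far along. As for the sequence of the two bonds, the blind forecast that H5-C5 would change before H5-N6 along the path stays open: the calculation does not settle it. Regarding the course of the bond changes, the forecast that the path would run in one stage holds: along the path the bonds change in one stage.

Next, look again at H5 between N6 and C5: 76% into the stretch of the path in which the bonds change, the electronic energy at B3LYP-D3(BJ)/def2-SVP in the gas phase stands at 15.6 kcal/mol above the minimum at the reactant end of the path; H5-N6 is 1.03 Å long (bond order 0.79), H5-C5 is 1.80 Å long (0.09). The point at 76% of that stretch is not the path's end: its energy stands 10.5 kcal/mol above the minimum at the product end of the path. The calculation gives a 5.1 kcal/mol reaction energy in electronic energy between the minima at the two ends of the path at B3LYP-D3(BJ)/def2-SVP in the gas phase.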